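At what point of its path does the saddle point of the step `Fc1ccc([N:2]=[N+:4]=[N-:9])cc1.C/[CH:7]=[CH:5]/C=O>>C[C@@H:7]1[N:2](c2ccc(F)cc2)[N:4]=[N:9][C@H:5]1C=O` lie, and where does that place it among steps of its class?

Two bonds have to be made, N2-C7 and N9-C5, and no bond is broken outright. N9-N4 stands as a double bond on both sides of the arrow as drawn. Two drawn double bonds become single: N2-N4 drops to a single bond, and C7-C5 drops to a single bond. The step drawn here, read from left to right, is a 1,3-dipolar cycloaddition of an azide to an alkene.

The azide is `[N-:9]=[N+:4]=[N:2]c1ccc(F)cc1`, a chain of three nitrogens, N2, N4 and N9. N2 carries the aryl ring, a benzene ring with a fluorine para to the azide group. N4 bears the formal positive charge and N9 the formal negative charge. The alkene is `C/[CH:7]=[CH:5]/C=O`, an aldehyde, drawn trans. Its double bond joins C7 and C5. C7 bears a methyl group and a hydrogen, and C5 bears a formyl group and a hydrogen, so the aldehyde carbonyl stands directly next to the reacting carbon C5.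

The two ends of the azide chain go to the two ends of the alkene: N2, with its aryl ring, bonds to the methyl-bearing C7, and the terminal N9 bonds to the formyl-bearing C5. The step thus adds the azide chain to C7 and C5 in one ring closure as drawn. The product is `C[C@H:7]1[C@H:5](C=O)[N:9]=[N:4][N:2]1c1ccc(F)cc1`, a neutral molecule with no formal charges. Its ring has five atoms, C7, N2, N4, N9 and C5, and it is closed by the two new bonds. Of these ring atoms, N2 bears the aryl ring, N4 and N9 bear no substituent, C5 bears the formyl group and C7 bears the methyl group. C5 and C7 are both stereocentres in the drawn product, each with one hydrogen. At the saddle point the five reacting atoms form a ring, and the calculation describes the aldehyde carbonyl as s-cis to the reacting C7-C5 double bond.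

How far a bond has come means the share that it has made of its change in Wiberg bond order between the path's two ends; energies are electronic, at B3LYP-D3(BJ)/def2-SVP, in the gas phase, counted from the complex of the two partners. The barrier comes to 17.4 kcal/mol, the reaction energy to -17.8 kcal/mol. At the saddle point N2-C7 measures 2.08 Å (bond order 0.36) and N9-C5 measures 2.21 Å (bond order 0.32). There the two forming bonds have come 36% of their way on the mean; in its class, 434 steps computed alike, the median is 35% and eight of ten lie between 26% and 39%: this step lies inside that span. Halved at the median of their reaction energies, -21.0 kcal/mol, these steps show a median of 34% at the saddle points of the more downhill half and of 37% in the other half: in this class the bonds have come less far at the saddle points of the more downhill steps; this step is of the less downhill half. Beside two other classes computed alike, from the most downhill on, each with its median reaction energy and the median of how far the bonds have come at its saddle points: 1,461 steps of the kind a 1,3-dipolar cycloaddition of a nitrile oxide to an alkene: -34.6 kcal/mol, 26%; this step's own class, 434 steps: -21.0 kcal/mol, 35%; 58 steps of the kind a 1,5-electrocyclisation of a vinyldiazo compound to a 3H-pyrazole: -2.4 kcal/mol, 41%. In this step's class the bonds have come within 9 points of the class's median in eight of ten or more of the steps: so much to allow for on a next step of the class; less far the more downhill that next step is. At the more reliable ωB97M-V/def2-TZVP the median reaction energy for the 1,3-dipolar cycloaddition of a nitrile oxide to an alkene would be about -45 kcal/mol in place of -34.6 kcal/mol. At ωB97M-V/def2-TZVP the median reaction energy for the 1,5-electrocyclisation of a vinyldiazo compound to a 3H-pyrazole would be about -9 kcal/mol in place of -2.4 kcal/mol.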